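What do people actually mean by the barrier of this step, when one saddle point can be quoted as several numbers?

Good question, and we begin with the drawing: `C[Si-:1](C)[S@H+:3]CC1CC1>>C[SiH:1](C)[S:3]CC1CC1`. On the left, Si1 carries two methyl groups and a formal negative charge, and it is bonded to S3. S3 carries a formal positive charge, the hydrogen H3 and a methylene group. That methylene group is attached to a ring of three carbons. On the right, both formal charges are gone and the former H3 is bonded to Si1. The Si1-H3 bond forms and the S3-H3 bond breaks; the methyl groups and the ring stay as they are in the drawing. The step drawn here, read from left to right, is a shift of a hydrogen from sulfur to silicon in the Lewis adduct of a silylene with a single thiol molecule, the second half of the insertion into the S-H bond, computed in the gas phase.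

Before any number, let us put the open matters as questions. How high is the saddle point? From which minimum do we count? How far does the value move when the level of theory changes on the same geometries, and what does a surrounding medium do to it?

To talk about numbers at all we need a convention: energies are given in electronic energy at ωB97M-V/def2-TZVP//B3LYP-D3(BJ)/def2-SVP in the gas phase and a barrier is counted from the reactant at its lowest located minimum, unless something else is named. With that convention, the calculation finds a barrier of 13.6 kcal/mol at ωB97M-V/def2-TZVP//B3LYP-D3(BJ)/def2-SVP in the gas phase, in electronic energy, above the reactant at its lowest located minimum.

The count can start elsewhere too. The path from the saddle point ends, on the reactant side, in a minimum, and that minimum is a starting point of its own. Measured from there, the step has a barrier of 13.6 kcal/mol at ωB97M-V/def2-TZVP//B3LYP-D3(BJ)/def2-SVP in the gas phase, in electronic energy, above the minimum at the reactant end of the path.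

Now hold the structures fixed and change the level. One set of structures, the saddle point and the minima on both sides as optimised at B3LYP-D3(BJ)/def2-SVP, gives a barrier in electronic energy above the reactant at its lowest located minimum in the gas phase of 10.5 kcal/mol at B3LYP-D3(BJ)/def2-SVP, 9.9 kcal/mol at B3LYP/6-31G(d), 13.2 kcal/mol at M06-2X/6-311+G(d,p), 13.1 kcal/mol at M06-2X/def2-TZVP and 13.6 kcal/mol at ωB97M-V/def2-TZVP.

Each value also has a shift against the geometry's own level, and here from B3LYP-D3(BJ)/def2-SVP to B3LYP/6-31G(d)//B3LYP-D3(BJ)/def2-SVP the barrier, counted from the reactant at its lowest located minimum, moves by 0.6 kcal/mol: the two values count as about the same; both barriers are in electronic energy in the gas phase. Then from B3LYP-D3(BJ)/def2-SVP to M06-2X/6-311+G(d,p)//B3LYP-D3(BJ)/def2-SVP the barrier, counted from the reactant at its lowest located minimum, rises by 2.7 kcal/mol; both barriers are in electronic energy in the gas phase, and from B3LYP-D3(BJ)/def2-SVP to M06-2X/def2-TZVP//B3LYP-D3(BJ)/def2-SVP the barrier, counted from the reactant at its lowest located minimum, rises by 2.6 kcal/mol; both barriers are in electronic energy in the gas phase.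

Two solvents, each in two continuum models, come last. For the first solvent, going from the gas phase to a conductor-like polarizable continuum model of acetonitrile at B3LYP-D3(BJ)/def2-SVP, in electronic energy, raises the barrier, counted from the reactant at its lowest located minimum, by 3.1 kcal/mol, and going from the gas phase to the SMD (solvation model based on density) continuum model of acetonitrile at B3LYP-D3(BJ)/def2-SVP, in electronic energy, raises the barrier, counted from the reactant at its lowest located minimum, by 2.7 kcal/mol. For the second, going from the gas phase to a conductor-like polarizable continuum model of toluene at B3LYP-D3(BJ)/def2-SVP, in electronic energy, raises the barrier, counted from the reactant at its lowest located minimum, by 1.6 kcal/mol, and going from the gas phase to the SMD (solvation model based on density) continuum model of toluene at B3LYP-D3(BJ)/def2-SVP, in electronic energy, moves the barrier, counted from the reactant at its lowest located minimum, by 0.9 kcal/mol: the two values count as about the same.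

Where does the step lead? It ends at `C[SiH](C)SCC1CC1`, where sulfur keeps its bond to silicon and carries no hydrogen. The step has a reaction energy of -52.7 kcal/mol at B3LYP-D3(BJ)/def2-SVP in the gas phase, in electronic energy, between the minima at the two ends of the path. The path shows a reaction energy of -54.6 kcal/mol at ωB97M-V/def2-TZVP//B3LYP-D3(BJ)/def2-SVP in the gas phase, in electronic energy, between the minima at the two ends of the path.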